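`N#C[C@@H:4]1[C:9](=O)[CH:6]=[C:1]1OC(F)(F)F`

What is actually drawn, before anyone claims to know how this molecule reacts? The reactant has a four-membered ring. C9 is its carbonyl carbon. On one side of C9 stands C4, a saturated carbon that carries the cyano group and one hydrogen. On the other side stands C6, which carries one hydrogen and is joined to C1 by the ring double bond. C1 carries the trifluoromethoxy group through its oxygen, and its other ring bond goes to C4.

The step as drawn is `N#C[C@@H:4]1[C:9](=O)[CH:6]=[C:1]1OC(F)(F)F>>N#C/[CH:4]=[C:1](/OC(F)(F)F)[CH:6]=[C:9]=O`. The step drawn here, read from left to right, is an electrocyclic ring opening of a cyclobutenone to a vinylketene.

Which bonds have to change? Reading the two sides against each other, C9-C4 breaks, and no new bond forms between atoms that were apart. C1-C4 rises to a double bond. C9-C6 rises to a double bond as well, and the oxygen stays on C9. C6-C1 drops to a single bond.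

What could be said from these structures alone, with no number in hand? The forecaster reasoned that the loss of one ring bond would be the only change of connectivity. It expected one concerted reorganisation with a single transition state, so the path should run in one stage. It reasoned that the energy change would be nearly balanced, so the transition state should sit near the middle of the path. The forecaster reasoned that the trifluoromethoxy group on C1 should leave the barrier near that of the unsubstituted ring. It expected the cyano group on C4 to lower the barrier a little through conjugation.

What has to be known to test all this? The separation of C9 and C4 along the path, the height of the climb and the place of its top. Two conventions come ahead of any number. Unless something else is named, an energy here is an electronic energy at B3LYP-D3(BJ)/def2-SVP in the gas phase, and a barrier is counted from the minimum at the reactant end of the path. Bond orders are Wiberg bond orders in the IAO basis and charges are IAO charges.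

The atoms to look at are C9 and C4, the pair that the drawing pulls apart. How far apart do they stand near the start of the stretch, and what is the energy there? At 4% of the stretch of the path in which the bonds change the electronic energy at B3LYP-D3(BJ)/def2-SVP in the gas phase is 7.1 kcal/mol above the minimum at the reactant end of the path, with C9-C4 at 1.68 Å (bond order 0.78).

The next thing to pin down is the top of the climb. How high is it? The calculation gives a barrier of 18.2 kcal/mol in electronic energy above the minimum at the reactant end of the path at B3LYP-D3(BJ)/def2-SVP in the gas phase. Beside it stands a barrier of 21.4 kcal/mol in electronic energy above the minimum at the reactant end of the path at ωB97M-V/def2-TZVP//B3LYP-D3(BJ)/def2-SVP in the gas phase. The blind forecast of 26.0 kcal/mol for the barrier in electronic energy above the minimum at the reactant end of the path at B3LYP-D3(BJ)/def2-SVP in the gas phase came out 7.8 kcal/mol too high.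

A height alone leaves the place open. Where along the stretch does the top come? The transition state comes at 55% of the stretch of the path in which the bonds change. And how far along must one go for the breaking bond to reach the middle of its change? C9-C4 is half changed at 47% of that stretch. On the place of the saddle point, the blind forecast that the transition state would be central holds: judged by how far the bond changes have come, the transition state is central. And the shape of the path? The forecast that the path would run in one stage holds: along the path the bonds change in one stage.

One region is still unexamined, the far side of the top. What do C9 and C4 show there, and how much of the path is still to come? At 75% of the stretch of the path in which the bonds change the electronic energy at B3LYP-D3(BJ)/def2-SVP in the gas phase is 15.5 kcal/mol above the minimum at the reactant end of the path, with C9-C4 at 2.34 Å (bond order 0.20). At 75% of that stretch the path is not yet at its end: the energy there lies 23.5 kcal/mol above the minimum at the product end of the path. The step has a -8.0 kcal/mol reaction energy in electronic energy between the minima at the two ends of the path at B3LYP-D3(BJ)/def2-SVP in the gas phase. At this level, the step runs further downhill than the nearly balanced energy change that the forecaster expected.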